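Look at the board with me: `CC(C)(C)[C@:3]1([N+:9](=[O:5])[O-:8])CCC[CH2:7]1>>CC(C)(C)[C:3]1=[CH:7]CCC1.[N:9](=[O:5])[OH:8]`. The step drawn here, read from left to right, is a five-centre loss of nitrous acid from a nitroalkane. Which bonds have to be made and broken? H7-O8 forms, while H7-C7 and C3-N9 break, and C7-C3 rises to a double bond.

Now, what are you looking at on the left? Read `CC(C)(C)[C:3]1([N+:9](=[O:5])[O-:8])CCC[CH2:7]1` as a saturated five-membered carbon ring with both of its substituents on one ring carbon, C3. Which substituents? A tert-butyl group and a nitro group, the latter bound through N9. So what does C3 carry? Four neighbours: the central carbon of the tert-butyl group, N9, C7, and the ring methylene on its other side. It bears no hydrogen at all.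

What about C7? It is a ring methylene next to C3, with two hydrogens, and H7 is one of them. Its other ring neighbour is a further methylene.

Then look closely at the nitro group. N9 has a formal positive charge. O5 is drawn with a double bond to N9, and O8 is drawn with a single bond and a formal negative charge. How are the atoms of the new bond linked on the left? Trace the chain with me: H7 on C7, C7 on C3, C3 on N9, N9 on O8. H7-O8 joins the two ends of that chain.

And on the right? Two neutral molecules: the ring now holds a double bond between C3 and C7, with the tert-butyl group on C3 and one hydrogen on C7, and nitrous acid bears the former H7 on O8.

In this class one molecule passes through the saddle point; level, geometries and harmonic frequencies: B3LYP-D3(BJ)/def2-SVP, gas phase; both barriers count from the reactant at its lowest located minimum. Zero-point energy is what a molecule's vibrations keep at absolute zero; a barrier takes in its change from starting point to saddle point. The barrier goes from 36.8 kcal/mol in electronic energy to 31.6 kcal/mol with zero-point energy: by -5.2 kcal/mol. In the 37 reactions counted for this class the median correction is -5.3 kcal/mol, four in five from -5.4 kcal/mol to -4.9 kcal/mol. Taking 5.3 kcal/mol off the electronic barrier of each of these reactions gave the one with zero-point energy to within 0.4 kcal/mol in at least four cases in five: the margin to keep. What the median correction gives here, 31.5 kcal/mol, misses the computed 31.6 kcal/mol by 0.1 kcal/mol: inside the margin.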